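I start at the reactant end, with every bond still as drawn. The molecule is `O=[N+]([O-])/[CH:1]=[CH:3]/[O:7][CH2:8][CH:6]=[CH2:4]`. I walk along the chain. A nitro group sits on C1. C1 is doubly bonded to C3. C3 carries the ether oxygen O7. O7 is bonded to the methylene carbon C8. C8 is bonded to C6, and C6 is doubly bonded to the terminal carbon C4. That makes a chain of six atoms with C1 at one end and C4 at the other.

Now the product, `O=[N+]([O-])[C@H:1]([CH2:4][CH:6]=[CH2:8])[CH:3]=[O:7]`. I compare it with the reactant atom by atom. C1 is now bonded to C4, so C1-C4 forms. O7 has no link to C8 any more, so O7-C8 breaks. C3-O7 rises to a double bond, and an aldehyde results. C8-C6 rises to a double bond. C1-C3 drops to a single bond. C6-C4 drops to a single bond. One bond forms, one breaks, and four change their order. The reacting atoms form a ring of six atoms at the transition state, and its shape in the calculation is a boat.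

I write down what is open. Where on the path does the transition state lie? How high is it? Do C1-C4 and O7-C8 change as a pair, or one and then the other?

Two conventions come next, then I walk. For the bonds, by bond order is meant the Wiberg bond order in the IAO basis. For the energies, barriers are counted from the minimum at the reactant end of the path; unless something else is named they are given in electronic energy, in the gas phase, at B3LYP-D3(BJ)/def2-SVP.

I stop at a point on the way up and look at the two ends of the chain and at the ether link: at 23% of the stretch of the path in which the bonds change the electronic energy at B3LYP-D3(BJ)/def2-SVP in the gas phase is 27.2 kcal/mol above the minimum at the reactant end of the path, with C1-C4 at 2.56 Å (bond order 0.10), O7-C8 at 1.78 Å (0.62).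

Next I want the top. According to the calculation, the transition state comes at 42% of the stretch of the path in which the bonds change. The climb to it comes out as a barrier of 31.1 kcal/mol in electronic energy above the minimum at the reactant end of the path at B3LYP-D3(BJ)/def2-SVP in the gas phase. A single-point energy on the same geometry gives a barrier of 36.4 kcal/mol in electronic energy above the minimum at the reactant end of the path at ωB97M-V/def2-TZVP//B3LYP-D3(BJ)/def2-SVP in the gas phase.

How do the two bonds stand against each other at the saddle point? Here at the transition state, O7-C8 is further along than C1-C4.

I move on to the product end and look at the same two distances again. What is left of the ether link, and what has become of the new carbon-carbon contact? In the computed path, at 98% of the stretch of the path in which the bonds change the electronic energy at B3LYP-D3(BJ)/def2-SVP in the gas phase is 5.5 kcal/mol above the minimum at the reactant end of the path, with C1-C4 at 1.69 Å (bond order 0.89), O7-C8 at 2.46 Å (0.03).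

One question is still open, the sequence. I settle it now: along the path O7-C8 changes before C1-C4.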